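I start with what is drawn. The tert-butyl member runs as `CC(C)(C)/[CH:5]=[CH:3]/[CH2:4][N:7]=[N+:1]=[N-:8]>>CC(C)(C)[C@@H:5]([CH:3]=[CH2:4])[N:8]=[N+:1]=[N-:7]`. The 3-fluorophenyl member starts from `Fc1cccc(/[CH:5]=[CH:3]/[CH2:4][N:7]=[N+:1]=[N-:8])c1`. I read the chain atom by atom. C4 is a methylene carbon, and it holds the azide group through N7. C3 carries one hydrogen and stands in the middle of the three carbons. C5 is the other alkene carbon, and it bears the one group that varies: tert-butyl in one member, 3-fluorophenyl in the other. That group sits directly on a reacting atom. Now the bonds. N8-C5 forms at the carbon with the group. N7-C4 breaks at the other end of the chain. C4-C3 rises to a double bond, and C3-C5 drops to a single bond. N1 stays in the middle of the three nitrogens, and N7 becomes the terminal one.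

That gives me my questions. How high is the barrier for each member? Does the group reach just the bond at its own carbon, or also the bond at the far end of the chain? Where does each step end?

I need energies now. What follows is electronic energy at ωB97M-V/def2-TZVP on geometries from B3LYP-D3(BJ)/def2-SVP in the gas phase wherever nothing else is named, with each barrier counted from the reactant at its lowest located minimum. I put the two members side by side, and going from the tert-butyl member to the 3-fluorophenyl member raises the barrier in electronic energy above the reactant at its lowest located minimum at ωB97M-V/def2-TZVP//B3LYP-D3(BJ)/def2-SVP in the gas phase by 1.8 kcal/mol, from 26.3 kcal/mol to 28.1 kcal/mol.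

Next I look at the two transition states. Bond orders are Wiberg bond orders in the IAO basis, at B3LYP-D3(BJ)/def2-SVP. For placing them on the path, the transition state is central in both members. The group stands on C5. The next bond to ask about is N8-C5. The two members are about the same in the N8-C5 distance, the mean share of their change in bond order that the two forming and breaking bonds have made and the synchronicity, all at the transition state. Then I walk to the other end of the chain, to the breaking bond. N7-C4 at the transition state of the 3-fluorophenyl member, 2.24 Å, is longer than that bond at the transition state of the tert-butyl member, 2.13 Å.

Now each member alone. In the tert-butyl member I set the two bonds side by side: N8-C5 at the transition state of the tert-butyl member, 2.14 Å, and N7-C4, 2.13 Å, are about the same. As for progress, N7-C4 is further along than N8-C5 at the transition state of the tert-butyl member. I repeat the check on the 3-fluorophenyl member: N7-C4 at the transition state of the 3-fluorophenyl member, 2.24 Å, is longer than N8-C5, 2.13 Å. Its progress comes out plainly too: at the transition state of the 3-fluorophenyl member, N8-C5 is less advanced than N7-C4.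

I turn to where each step ends. The reaction energy in electronic energy between the separate, relaxed molecules of the two sides at ωB97M-V/def2-TZVP//B3LYP-D3(BJ)/def2-SVP in the gas phase for the tert-butyl member, -0.3 kcal/mol, is lower than that for the 3-fluorophenyl member, 2.4 kcal/mol. One more look at the barriers, on the geometry's own footing: the barrier in electronic energy above the reactant at its lowest located minimum at B3LYP-D3(BJ)/def2-SVP in the gas phase for the 3-fluorophenyl member, 25.5 kcal/mol, is higher than that for the tert-butyl member, 23.5 kcal/mol.

Does the N7-C4 distance go along with the barrier here?

In this pair the lower barrier in electronic energy above the reactant at its lowest located minimum at ωB97M-V/def2-TZVP//B3LYP-D3(BJ)/def2-SVP in the gas phase goes with the shorter N7-C4 distance at the transition state.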